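In `CC(=O)O[C:4]1=[CH:6][C:7](=O)[C@H:8]1C#N>>CC(=O)O/[C:4]([CH:6]=[C:7]=O)=[CH:8]\C#N`, C7-C8 breaks, C4-C8 rises to a double bond, C6-C7 rises to a double bond, and C4-C6 drops to a single bond. As drawn, from left to right, this step is an electrocyclic ring opening of a cyclobutenone to a vinylketene. The reactant is a ketone in a four-membered carbon ring. Its ring double bond joins C4 and C6, and the ketone carbon C7 is bonded to C6 and C8. C4 bears the acetoxy group through its ester oxygen, C6 bears one hydrogen, and C8, the stereocentre of the drawing, bears one hydrogen and the cyano group. No pair of atoms that is unbonded in the reactant becomes bonded in the product. The product is an open chain. C7 stands at one end of it, doubly bonded to C6 and to its oxygen, and these atoms make up a ketene unit. C4 is the branch point: it carries the acetoxy group and is linked to the ketene unit through C6. C8 is now an alkene carbon, and it bears a hydrogen and the cyano group. As drawn, the cyano group and the acetoxy group lie on the same side of the alkene. A reaction energy is the difference between the minima at the two ends of the path; one set of geometries, optimised at B3LYP-D3(BJ)/def2-SVP, serves both levels; all energies are electronic energies in the gas phase. This step's reaction energy is -5.3 kcal/mol at B3LYP-D3(BJ)/def2-SVP and -1.5 kcal/mol at ωB97M-V/def2-TZVP: a shift of +3.8 kcal/mol. For this class (127 counted steps), the same change of level shifts the reaction energy by +3.3 kcal/mol in the median, by +1.9 kcal/mol to +5.0 kcal/mol in eight of ten; this step, one of those counted, lies inside that span. For a further step of this class, add 3.3 kcal/mol to the value at B3LYP-D3(BJ)/def2-SVP, and the result estimates its reaction energy at ωB97M-V/def2-TZVP, usually to within 1.7 kcal/mol, that span's farthest reach from its median; that margin is on the change of level alone. This step by the rule: -5.3 kcal/mol plus 3.3 kcal/mol comes to -2.0 kcal/mol, where ωB97M-V/def2-TZVP gives -1.5 kcal/mol; the difference, 0.5 kcal/mol, is inside the margin.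

How often such an estimate holds was counted on some computed cases of the class; for further cases it may hold less often.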